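In `COC[C:9](/[CH:3]=[CH:6]\[CH:7]=[CH2:5])=[C:4]=O>>COC[C:9]1=[CH:3][CH:6]=[CH:7][CH2:5][C:4]1=O`, the left side shows what sits at the reacting atoms. C4 is the ketene carbon, with a double bond to oxygen on one side and a double bond to C9 on the other. C9 bears a methoxymethyl group and also the diene chain, which starts at C3. The other reacting atom, C5, is the methylene end of that chain and carries two hydrogens. The step drawn here, read from left to right, is a six-electron ring closure of a dienylketene to a cyclohexa-2,4-dienone. The reactant is an open chain in which C9 links through C3, C6 and C7 to C5, with double bonds at C3-C6 and C7-C5 and a single bond at C6-C7. The product is a six-membered ring made up of C4, C9, C3, C6, C7 and C5. The new bond is C4-C5, and it closes that ring. No pair of bonded atoms comes apart. C4-C9 drops to a single bond, which leaves C4 as a ring ketone carbon bonded to C9 and C5. C3-C6 drops to a single bond, and C7-C5 drops to a single bond. C9-C3 rises to a double bond, and C6-C7 rises to a double bond. Reaction energies are differences between the reactant and the product, each at its lowest located minimum; electronic energies in the gas phase are used throughout; one set of geometries, optimised at B3LYP-D3(BJ)/def2-SVP, serves both levels. From M06-2X/def2-TZVP to ωB97M-V/def2-TZVP this step's reaction energy goes from -28.4 kcal/mol to -30.4 kcal/mol; the shift is -2.0 kcal/mol. For this class (127 counted steps), the shift has its median at -2.3 kcal/mol; -3.1 kcal/mol to -1.8 kcal/mol holds eight of ten; this step, one of those counted, lies inside that span. As to a further step of the class, the reaction energy at ωB97M-V/def2-TZVP is estimated as the one at M06-2X/def2-TZVP less 2.3 kcal/mol, give or take 0.8 kcal/mol, as far as that span reaches from the median; what the margin covers is the shift's spread among the counted steps, not the error of either level. For this step the rule yields -28.4 kcal/mol less 2.3 kcal/mol, that is -30.7 kcal/mol; the value computed at ωB97M-V/def2-TZVP is -30.4 kcal/mol; the difference, 0.3 kcal/mol, is inside the margin.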